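Two bonds have to be made in `C/[N:7]=[N+:6](\C)[N-:3]c1ccccc1.FC(F)[C:5]#[CH:8]>>C[N:7]1[N:6](C)[N:3](c2ccccc2)[CH:8]=[C:5]1C(F)F`: N7-C5 and N3-C8. No bond drawn in the reactants has to be broken outright. The step drawn here, read from left to right, is a 1,3-dipolar cycloaddition of an azimine to an alkyne. The azimine, `C/[N:7]=[N+:6](\C)[N-:3]c1ccccc1`, is an open chain of three nitrogen atoms, N7, N6 and N3. N7 carries a methyl group and is joined to N6 by a double bond. N6 carries a second methyl group and bears the formal positive charge. N3 carries a phenyl group, bears the formal negative charge and is joined to N6 by a single bond. The alkyne, `FC(F)[C:5]#[CH:8]`, has its triple bond between C5 and C8. C5 carries a difluoromethyl group, whose carbon holds two fluorine atoms and one hydrogen atom. C8 is the terminal carbon and carries a hydrogen atom. The ends of the azimine chain pair with the alkyne carbons in one definite way: N7, with its methyl group, bonds to C5, the carbon with the difluoromethyl group, and N3, with its phenyl group, bonds to C8, the carbon with the hydrogen atom. N7-N6 drops to a single bond. C5-C8 drops to a double bond. N6-N3 is drawn as a single bond on both sides of the arrow. The product, `C[N:7]1[N:6](C)[N:3](c2ccccc2)[CH:8]=[C:5]1C(F)F`, is a five-membered ring of three nitrogen atoms and two carbon atoms, in the sequence N7, N6, N3, C8, C5. The drawn product carries no formal charges. Each of its three ring nitrogen atoms has three single bonds: N7 to its methyl group, N6 and C5; N6 to its methyl group, N7 and N3; N3 to its phenyl group, N6 and C8. C8 keeps its hydrogen atom, C5 keeps its difluoromethyl group, and the phenyl group stays as drawn. At the saddle point the reacting atoms form a ring of five atoms. Energies are electronic, at B3LYP-D3(BJ)/def2-SVP in the gas phase, counted from the complex of the two partners; how far a bond has come means the share made of its change in Wiberg bond order between the path's two ends. This step's barrier is 15.3 kcal/mol and its reaction energy -52.9 kcal/mol. At the saddle point N7-C5 measures 2.25 Å (bond order 0.29) and N3-C8 measures 2.08 Å (bond order 0.36). On the mean the two forming bonds have come 31% of their way at the saddle point; the 158 steps of its class computed alike show a median of 30%, eight of ten between 28% and 32%: this step lies at the upper edge of that span, within a point of its end. Halved at the median of their reaction energies, -51.5 kcal/mol, these steps show a median of 29% at the saddle points of the more downhill half and of 30% in the other half: within a point of each other: in this class the two halves do not part; this step is of the more downhill half. Three classes, computed alike and ordered by their median reaction energies, each with that median and, behind it, the median of how far the bonds have come at its saddle points: this step's own class, 158 steps: -51.5 kcal/mol, 30%; 415 steps of the kind a 1,3-dipolar cycloaddition of a nitrone to an alkene: -20.9 kcal/mol, 39%; 158 steps of the kind a loss of carbon monoxide from a furan-2,3-dione to an alpha-oxoketene: +18.8 kcal/mol, 69%. Within 2 points of the median of this step's class: there lie eight of ten or more of its steps, and so much a next step of the class has to allow for.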